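Phenyl member: `C[N+:7](=[CH2:3])[N-:8]C(=O)c1ccccc1.[CH:9]#[CH:5]>>C[N:7]1[CH2:3][CH:9]=[CH:5][N:8]1C(=O)c1ccccc1`

Ethyl member: `CCC(=O)[N-:8][N+:7](C)=[CH2:3].[CH:9]#[CH:5]>>CCC(=O)[N:8]1[N:7](C)[CH2:3][CH:9]=[CH:5]1`

As drawn, from left to right, either reaction is a 1,3-dipolar cycloaddition of an azomethine imine to an alkyne.

Same in both: the partner is acetylene, its two carbons C9 and C5 joined by a triple bond, and the other molecule has the same three-atom unit. In that unit, C3 is a methylene carbon double-bonded to N7, N7 carries a methyl group and a formal plus charge, and N8, bonded to N7, carries a formal minus charge and an acyl group.

Two bonds form in both reactions: C3-C9 and N8-C5. As drawn, no bond is lost outright. C3-N7 is double in the reactant and single in the product, and C9-C5 is triple in the alkyne and double in the product.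

One group differs. On the carbonyl carbon of the acyl group, the phenyl member has a phenyl ring and the ethyl member has an ethyl group. That carbonyl carbon is bonded directly to N8, which gains a bond, so the changed group sits one atom further off, with no drawn bond change inside it.

Each product is a neutral ring of two adjacent nitrogens and three carbons. N7 keeps its methyl group and N8 keeps its acyl group, and C9-C5 is the ring's double bond.

The barriers are told in electronic energy, all of them at B3LYP-D3(BJ)/def2-SVP; which barrier is the lower is said only for gaps over 1.0 kcal/mol; for either member a barrier is the height above the separated molecules; each structure is the one optimised in the gas phase, and the solvent model is laid on it by a single point.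

In the gas phase the calculation gives 5.4 kcal/mol for the phenyl member and 7.8 kcal/mol for the ethyl member; between the two lies a gap of 2.4 kcal/mol, the phenyl member being the lower.

In a conductor-like polarizable continuum model of toluene the barrier is 7.0 kcal/mol for the phenyl member and 9.2 kcal/mol for the ethyl member; between the two lies a gap of 2.2 kcal/mol, the phenyl member being the lower.

The barriers move by +1.6 kcal/mol for the phenyl member and by +1.4 kcal/mol for the ethyl member between the gas phase and the conductor-like model of toluene; the gap between the two, counted as the ethyl member's barrier less the phenyl member's, changes from +2.4 kcal/mol to +2.2 kcal/mol, by 0.2 kcal/mol.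

With 57 pairs of 70 reactions of this class counted, barriers move by 1.3 kcal/mol in the median, gaps by 0.2 kcal/mol, each taken without its sign; in eight of ten pairs the gap moves by 0.5 kcal/mol at most; of the 42 pairs whose gap is called in the gas phase, the order is kept in the conductor-like model of toluene by 38, turned round by none and too close to call for 4; this pair is among those counted.

Should a further pair of this class come up, the gap in the conductor-like model of toluene is estimated as the gap in the gas phase, plus or minus 0.5 kcal/mol in eight cases of ten; a barrier by itself moves by 1.3 kcal/mol in the median, at least twice as far as a gap (0.2 kcal/mol); these numbers are on the change of medium alone, not on how true the continuum model is.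

With 0.2 kcal/mol, the move of this pair's gap lies within the 0.5 kcal/mol that eight of ten keep; the order of the two holds, with the phenyl member the lower in the gas phase as in the conductor-like model of toluene.

How often such an estimate holds was counted on some computed cases of the class; for further cases it may hold less often.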